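`C[N+:2](=[CH2:8])[CH2-:1].C[CH:5]=[CH2:7]>>C[N:2]1[CH2:8][CH2:7][C@@H:5](C)[CH2:1]1`

`C/[N+:2]([CH2-:1])=[CH:8]\c1ccc(F)cc1.C[CH:5]=[CH2:7]>>C[N:2]1[CH2:1][C@H:5](C)[CH2:7][C@H:8]1c1ccc(F)cc1`

Taken from left to right as drawn, each of the two reactions is a 1,3-dipolar cycloaddition of an azomethine ylide to an alkene.

One swap separates the two drawings: where the hydrogen member has one of its two hydrogens on C8, the 4-fluorophenyl member has a 4-fluorophenyl group, joined to C8 through a carbon of the benzene ring. On the left-hand side of each reaction stand two molecules. One is the azomethine ylide, with C1 and C8 both bonded to N2, a positive charge drawn on N2 and a negative charge on C1. The other is the alkene, with its double bond between C5 and C7. On the right-hand side stands one uncharged molecule, a five-membered ring of N2, C8, C7, C5 and C1. In both reactions, the right-hand side has two bonds that the left-hand side lacks: C8-C7 and C1-C5. The double bonds of the left-hand side are gone: C8-N2 drops to a single bond, and C7-C5 drops to a single bond. The changed group stands directly on C8, an atom whose bonds change, on both sides: on the left, C8 is the doubly bonded ylide carbon; on the right, it is the ring carbon between N2 and C7.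

Both reaction energies are defined alike: the difference between the separate, relaxed molecules of the two sides, with the left-hand side subtracted; gas phase and electronic energy are common to the four reaction energies; the structures of reactants and products were optimised once, at B3LYP-D3(BJ)/def2-SVP, and both levels use them; which member has the lower, that is the more negative, reaction energy is said only for differences above 1.0 kcal/mol.

For the reaction energy at B3LYP-D3(BJ)/def2-SVP the calculation returns -69.1 kcal/mol for the hydrogen member and -67.3 kcal/mol for the 4-fluorophenyl member, so that the hydrogen member lies 1.8 kcal/mol lower.

The hydrogen member's reaction energy at ωB97M-V/def2-TZVP amounts to -73.4 kcal/mol, the 4-fluorophenyl member's to -75.7 kcal/mol: the 4-fluorophenyl member is lower in reaction energy by 2.3 kcal/mol.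

The 4-fluorophenyl member's reaction energy less the hydrogen member's equals the energy of an exchange on paper, in which the 4-fluorophenyl member's reaction runs forwards and the hydrogen member's backwards.

The shifts from B3LYP-D3(BJ)/def2-SVP to ωB97M-V/def2-TZVP are -4.3 kcal/mol (the hydrogen member) and -8.4 kcal/mol (the 4-fluorophenyl member); the difference between the two changes by 4.1 kcal/mol, from +1.8 kcal/mol to -2.3 kcal/mol.

In this class, where 603 pairs of 487 reactions are counted, a reaction energy shifts by 6.5 kcal/mol in the median, a difference by 0.8 kcal/mol (sizes only); eight in ten differences change by 1.4 kcal/mol at most; a lower member is named at B3LYP-D3(BJ)/def2-SVP in 488 pairs; at ωB97M-V/def2-TZVP that member stays lower in 442, gives way in 2, and the call is too close in 44; the pairs counted for the class include this pair.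

In the case of one more pair from this class, estimate the difference at ωB97M-V/def2-TZVP by the one at B3LYP-D3(BJ)/def2-SVP; eight times out of ten the two lie within 1.4 kcal/mol; of the 488 ranked pairs the ranking survives in 442; for a single reaction energy the median shift is 6.5 kcal/mol: at least twice a difference's 0.8 kcal/mol; whether either level is right in itself, these counts do not say.

For this pair the rule is off by 4.1 kcal/mol, a miss outside the 1.4 kcal/mol that covers eight pairs in ten; at B3LYP-D3(BJ)/def2-SVP the lower reaction energy belongs to the hydrogen member, at ωB97M-V/def2-TZVP to the 4-fluorophenyl member.

How often such an estimate holds was counted on some computed cases of the class; for further cases it may hold less often.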